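What sits on the reacting atoms is the thing to read off this drawing: `[cH:7]1[cH:8][n:4][n:6][cH:10][n:1]1.CC(C)(C)/[CH:9]=[CH:11]/[N+](=O)[O-]>>CC(C)(C)[C@@H:9]1[C@@H:10]2[N:6]=[N:4][C@@H:8]([CH:7]=[N:1]2)[C@H:11]1[N+](=O)[O-]`. The azine is a six-membered ring of three carbons and three nitrogens, and it carries no group beyond its hydrogens. Its carbons C7, C8 and C10 each hold one hydrogen; N1, N4 and N6 hold none. The two ring atoms that react are C8 and C10. C8 has N4 on one side and C7 on the other, while C10 stands between two ring nitrogens, N6 and N1. The other molecule has a tert-butyl group at one end of its double bond and a nitro group at the other. C9 bears the tert-butyl group and one hydrogen, C11 bears the nitro group and one hydrogen, and the drawing puts these two groups trans across C11-C9. The step drawn here, read from left to right, is a Diels-Alder reaction of an azine with an alkene.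

Two bonds form, C8-C11 and C10-C9. The nitro-bearing carbon is thus joined to C8, the ring carbon with one nitrogen beside it, and the tert-butyl-bearing carbon is joined to C10, the ring carbon between two nitrogens. In the drawing nothing breaks: the six atoms of the azine ring stay joined to one another, and the remaining change is a shift of double bonds. C8-N4 drops to a single bond, and so does N6-C10. C7-C8 and C10-N1 each drop to a single bond as well. N4-N6 rises to a double bond, and C7-N1 rises to a double bond. C11-C9 drops to a single bond.

In the product, C8 and C10 each keep their hydrogen and have four single bonds. Three bridges of two atoms each link them: N4 with N6, C7 with N1, and C11 with C9. C7 keeps its hydrogen. The nitro group stays on C11, right next to C8, and the tert-butyl group stays on C9, right next to C10.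

At B3LYP-D3(BJ)/def2-SVP in the gas phase: electronic energies, counted from the complex of the two partners; a bond's progress is the share made of its change in Wiberg bond order between the path's two ends. The step has a barrier of 27.9 kcal/mol and a reaction energy of -3.5 kcal/mol. The saddle point in numbers: C8-C11 2.10 Å (bond order 0.42) and C10-C9 2.11 Å (bond order 0.42). The 422 steps of its class, computed alike, have a median of 42% for how far the two forming bonds have come at the saddle point, and eight of ten lie between 39% and 45%; here it is 45% on the mean: this step lies at the upper edge of that span, within a point of its end. Cut in two at their median reaction energy, -5.7 kcal/mol, these steps part so: the more downhill half has its saddle points at a median of 41%, the other half at 44%: in this class the bonds have come less far at the saddle points of the more downhill steps; this step is of the less downhill half. Beside two other classes computed alike, from the most downhill on, each with its median reaction energy and the median of how far the bonds have come at its saddle points: a Diels-Alder reaction, 3,936 steps: -35.1 kcal/mol, 35%; a transfer of two hydrogens from an amine borane to an imine, 82 steps: -20.6 kcal/mol, 38%; this step's class, 422 steps: -5.7 kcal/mol, 42%. On a next step of this step's class allow for 3 points to either side of the class's median: eight of ten or more of its steps lie within that; less far the more downhill that next step is. For steps of this kind the more reliable ωB97M-V/def2-TZVP puts the reaction energy about 6 kcal/mol lower than B3LYP-D3(BJ)/def2-SVP does, which would make it about -10 kcal/mol for this step. At ωB97M-V/def2-TZVP the median reaction energy for this step's class would be about -12 kcal/mol in place of -5.7 kcal/mol.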